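`CO[c:5]1c(=O)o[cH:9][cH:6][cH:4]1.CO[C:2]#[C:8]C>>CO[C@:5]12C(=O)O[C@H:9]([CH:6]=[CH:4]1)[C:2](OC)=[C:8]2C`

`O=c1o[cH:9][cH:6][cH:4][c:5]1C(F)(F)F.CO[C:2]#[C:8]C>>CO[C:2]1=[C:8](C)[C@:5]2(C(F)(F)F)C(=O)O[C@H:9]1[CH:6]=[CH:4]2`

The pair shown is made of two reactions of a single class: from left to right as drawn, a Diels-Alder reaction of a 2-pyrone with an alkyne each time.

Both reactions start from the same alkyne, with a methoxy group on C2 and a methyl group on C8. Each pyrone is a six-membered ring of five carbons and one oxygen, with a carbonyl group next to the ring oxygen. Reading round from the carbonyl carbon, the ring runs through C5, C4, C6 and C9 and back to the ring oxygen. So the left-hand side of each reaction holds two molecules, and the right-hand side holds one bridged molecule. In it, C5 and C9 are the bridgeheads, joined by three bridges: C4 and C6; C8 and C2; and the carbonyl carbon with the ring oxygen.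

The right-hand side has two bonds that the left-hand side lacks: C5-C8 and C9-C2. The C8-C2 triple bond drops to a double bond. In the ring as drawn, C5-C4 and C6-C9 each drop to a single bond, and C4-C6 rises to a double bond. No link between two atoms is gone altogether.

One group tells the members apart. The methoxy member has a methoxy group on C5 of the pyrone, and the trifluoromethyl member has a trifluoromethyl group on that same carbon. On each side of each reaction, the group stands directly on C5, an atom whose bonds change. On the right-hand side, that carbon is the bridgehead holding the new C5-C8 bond.

Either member's reaction energy is a difference between the separate, relaxed molecules of the two sides: right-hand side less left-hand side; the same structures, those optimised at B3LYP-D3(BJ)/def2-SVP, are used at both levels; gas phase and electronic energy are common to the four reaction energies; lower means more negative or less positive, and a lower member is named only where the two differ by more than 1.0 kcal/mol.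

The methoxy member has a reaction energy of -36.6 kcal/mol at M06-2X/def2-TZVP, the trifluoromethyl member one of -39.4 kcal/mol; the two differ by 2.8 kcal/mol, with the trifluoromethyl member the lower.

Taken at ωB97M-V/def2-TZVP, the reaction energy is -42.9 kcal/mol in the methoxy member's case and -45.4 kcal/mol in the trifluoromethyl member's; the two differ by 2.5 kcal/mol, with the trifluoromethyl member the lower.

The trifluoromethyl member's reaction energy less the methoxy member's equals the energy of an exchange on paper, in which the trifluoromethyl member's reaction runs forwards and the methoxy member's backwards.

The step from M06-2X/def2-TZVP to ωB97M-V/def2-TZVP changes the reaction energy of the methoxy member by -6.3 kcal/mol and that of the trifluoromethyl member by -6.0 kcal/mol; the difference reads -2.8 kcal/mol at M06-2X/def2-TZVP and -2.5 kcal/mol at ωB97M-V/def2-TZVP and so changes by 0.3 kcal/mol.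

For 533 pairs from 315 reactions of the class, a pair's difference changes by a median of 0.5 kcal/mol, against 4.8 kcal/mol for a reaction energy alone, both as sizes; in eight pairs out of ten the change is 0.8 kcal/mol or less; a lower member is named at M06-2X/def2-TZVP in 421 pairs; at ωB97M-V/def2-TZVP that member stays lower in 389, gives way in none, and the call is too close in 32; this pair was itself counted.

For a pair of the class that was not counted, estimate the difference at ωB97M-V/def2-TZVP by the one at M06-2X/def2-TZVP; eight times out of ten the two lie within 0.8 kcal/mol; of the 421 ranked pairs the ranking survives in 389; the 0.5 kcal/mol of a difference compares with 4.8 kcal/mol for a reaction energy on its own: at least double; agreement between the two settings is counted; the accuracy of either level is a separate matter.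

This pair's own difference changes by 0.3 kcal/mol between the two settings, within the rule's 0.8 kcal/mol; at M06-2X/def2-TZVP as at ωB97M-V/def2-TZVP, the lower reaction energy belongs to the trifluoromethyl member.

How often such an estimate holds was counted on some computed cases of the class; for further cases it may hold less often.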